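Question: what is the barrier of the step `C1CC1[N+:2](=[CH2:1])[O-:3].C/[CH:4]=[CH:7]/C(F)(F)F>>C[C@@H:4]1[CH2:1][N:2](C2CC2)[O:3][C@H:7]1C(F)(F)F`, and how many different numbers can its one saddle point carry?

The ring of atoms in which the bonds change has five members: C1, N2, O3, C7 and C4. In `[CH2:1]=[N+:2]([O-:3])C1CC1`, C1 is the methylene end and O3 the oxygen, and N2 between them bears the cyclopropyl group. In `C/[CH:4]=[CH:7]/C(F)(F)F`, C4 bears the methyl group and C7 the trifluoromethyl group. Two bonds form, C1-C4 and O3-C7. C1-N2 drops to a single bond, and so does C4-C7. The step drawn here, read from left to right, is a 1,3-dipolar cycloaddition of a nitrone to an alkene. The transition state is endo, with methyl as the reference group. How high does it stand above the two molecules? How far does that figure move with the kind of energy, with the level of theory and with the medium?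

Unless the sentence names something else, read every energy as electronic energy at ωB97M-V/def2-TZVP on geometries from B3LYP-D3(BJ)/def2-SVP in the gas phase and every barrier as measured from the separated molecules. On that footing the step has a barrier that comes to 13.1 kcal/mol in electronic energy above the separated molecules at ωB97M-V/def2-TZVP//B3LYP-D3(BJ)/def2-SVP in the gas phase.

Now the kind of energy. With zero-point energy counted in, the calculation arrives at a barrier that comes to 14.6 kcal/mol in electronic energy with zero-point energy above the separated molecules at ωB97M-V/def2-TZVP//B3LYP-D3(BJ)/def2-SVP in the gas phase. Enthalpy comes next, with a barrier that comes to 14.0 kcal/mol in enthalpy above the separated molecules at ωB97M-V/def2-TZVP//B3LYP-D3(BJ)/def2-SVP in the gas phase. The harmonic free energy then gives a barrier that comes to 28.0 kcal/mol in free energy (harmonic, 1 atm) above the separated molecules at ωB97M-V/def2-TZVP//B3LYP-D3(BJ)/def2-SVP in the gas phase. The treatment of low modes after Grimme places the entropy of each vibration between that of a harmonic oscillator and that of a free rotor, the softer the vibration the closer to the rotor, while zero-point energy and enthalpy stay harmonic. With that treatment the step has a barrier that comes to 28.5 kcal/mol in free energy (low modes after Grimme, 1 atm) above the separated molecules at ωB97M-V/def2-TZVP//B3LYP-D3(BJ)/def2-SVP in the gas phase. The standard state is the last setting to change. The harmonic treatment then gives a barrier that comes to 26.1 kcal/mol in free energy (harmonic, 1 M) above the separated molecules at ωB97M-V/def2-TZVP//B3LYP-D3(BJ)/def2-SVP in the gas phase. The low-mode treatment gives a barrier that comes to 26.6 kcal/mol in free energy (low modes after Grimme, 1 M) above the separated molecules at ωB97M-V/def2-TZVP//B3LYP-D3(BJ)/def2-SVP in the gas phase.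

What do other levels give on the same geometries? One set of structures, the saddle point and the minima on both sides as optimised at B3LYP-D3(BJ)/def2-SVP, gives a barrier in electronic energy above the separated molecules in the gas phase of 7.3 kcal/mol at B3LYP-D3(BJ)/def2-SVP, 7.0 kcal/mol at B3LYP-D3(BJ)/6-31G(d), 9.0 kcal/mol at ωB97X-D/def2-SVP, 14.7 kcal/mol at ωB97X-D/def2-TZVP and 13.1 kcal/mol at ωB97M-V/def2-TZVP. Three shifts lead away from the level of the geometries. Going from B3LYP-D3(BJ)/def2-SVP to B3LYP-D3(BJ)/6-31G(d)//B3LYP-D3(BJ)/def2-SVP, in electronic energy in the gas phase, moves the barrier, counted from the separated molecules, by 0.3 kcal/mol: the two values count as about the same. Next, going from B3LYP-D3(BJ)/def2-SVP to ωB97X-D/def2-SVP//B3LYP-D3(BJ)/def2-SVP, in electronic energy in the gas phase, raises the barrier, counted from the separated molecules, by 1.7 kcal/mol. Then, going from B3LYP-D3(BJ)/def2-SVP to ωB97X-D/def2-TZVP//B3LYP-D3(BJ)/def2-SVP, in electronic energy in the gas phase, raises the barrier, counted from the separated molecules, by 7.4 kcal/mol.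

What happens to the barrier when the medium changes? For the first solvent, at B3LYP-D3(BJ)/def2-SVP, in electronic energy, a conductor-like polarizable continuum model of toluene in place of the gas phase moves the barrier, counted from the separated molecules, by 1.0 kcal/mol: the two values count as about the same. With the second model of that solvent, at B3LYP-D3(BJ)/def2-SVP, in electronic energy, the SMD (solvation model based on density) continuum model of toluene in place of the gas phase raises the barrier, counted from the separated molecules, by 1.3 kcal/mol. For the other solvent, at B3LYP-D3(BJ)/def2-SVP, in electronic energy, a conductor-like polarizable continuum model of acetonitrile in place of the gas phase raises the barrier, counted from the separated molecules, by 1.8 kcal/mol. With its second model, at B3LYP-D3(BJ)/def2-SVP, in electronic energy, the SMD (solvation model based on density) continuum model of acetonitrile in place of the gas phase raises the barrier, counted from the separated molecules, by 1.2 kcal/mol.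

Where does the step lead? The step has a reaction energy that comes to -26.5 kcal/mol in electronic energy between the minima at the two ends of the path at ωB97M-V/def2-TZVP//B3LYP-D3(BJ)/def2-SVP in the gas phase. It also has a reaction energy that comes to -20.4 kcal/mol in electronic energy between the minima at the two ends of the path at B3LYP-D3(BJ)/def2-SVP in the gas phase.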